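`c1(O)cc(Cl)c2[cH:4][c:1](-[c:8]3[c:6]([Cl:9])cc(O)c[c:3]3[Cl:5])[n:2](c2c1)[CH3:10]`

The part that moves is the C1-C8 bond in `c1(O)cc(Cl)c2[cH:4][c:1](-[c:8]3[c:6]([Cl:9])cc(O)c[c:3]3[Cl:5])[n:2](c2c1)[CH3:10]`, which joins the five-membered ring of an indole, at the carbon beside N2, to a phenol ring. The indole also carries a hydroxyl group and a chlorine on its six-membered ring, away from the axis, and the phenol hydroxyl group sits para to C8. The step is a rotation around the bond between two aromatic rings, by way of the flat form. Next to the axis, C6 bears a chlorine, C3 bears a chlorine, N2 bears a methyl group and C4 bears a hydrogen. Going through the plane brings N2 past C3 and C4 past C6. OrbMol v2 (a neural network potential) supplied energies and structures.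

The forecaster saw that the phenol ring was symmetric across the axis, which made the two flat forms equivalent, each with the same pair of contacts. The forecaster judged the methyl group on N2 meeting Cl5 almost head-on to be the worse contact by far, and H4 meeting Cl9 to be a real cost even after relaxation. Some relief seemed likely, as a five-membered ring splays its outward bonds wider than a six-membered ring and carries the methyl group and H4 away from the chlorines. The flat form also gained some conjugation between the electron-rich indole and the phenol ring, and the axis could stretch while both rings bent and the angles opened. Even so, the forecaster treated this as a biaryl crowded at almost every ortho position and settled on a substantial barrier, somewhat below that of the six-membered analogue. At the start, the two chlorines straddled the indole plane, which pointed to almost perpendicular rings, with a small tilt from the unequal methyl and hydrogen sides and from conjugation.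

Now the calculation, point by point along the turn. The twist about C1-C8 is about 80° before the turn, 19° in the transition state and about 85° after the turn. The torsion angle N2-C1-C8-C6 is 158° at the transition state. The two contacts from the forecast come next. At the saddle point, where N2 meets C3, H10···Cl5 is down to 2.55 Å. At the saddle point, where C4 meets C6, H4···Cl9 is down to 2.36 Å. Then the bond and the angle at the axis. At the transition state C1-C8 stands at 1.50 Å; it is 1.47 Å before the turn and 1.47 Å after the turn. The angle C4-C1-C8 reads 123° in the transition structure, against 129° before the turn and 129° after the turn.

Now the energy. Barriers start from the starting form, in gas-phase electronic energy. The turn takes a climb of 30.6 kcal/mol to the saddle point. The barrier rests on one starting conformer. Set that beside the forecast. For the barrier the forecast was 18.0 kcal/mol, 12.6 kcal/mol too low. A turn in the opposite sense is equivalent in the drawing, as one ring is symmetric about the axis, and was not computed. End minus start comes to 0.2 kcal/mol, and the two count as level. The verdict on the geometry comes last. For the twist at the start the forecast was 85°, about 5° too wide. One note on the method behind these figures. The potential approximates ωB97M-V with def2-TZVPD.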